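`COc1cccc([C@:3]2(C)[CH2:6][C:7](=O)[O:4]2)c1`

C6-C7 and C3-O4 are the two bonds that have to break, and C6-C3 and O4-C7 are the two that have to end up double; here is the reaction as drawn: `COc1cccc([C@:3]2(C)[CH2:6][C:7](=O)[O:4]2)c1>>COc1cccc([C:3](C)=[CH2:6])c1.O=[C:7]=[O:4]`. As drawn, from left to right, this step is a loss of carbon dioxide from a beta-lactone ([2+2] cycloreversion to an alkene).

What do you have on the left? One molecule, `COc1cccc([C@:3]2(C)[CH2:6][C:7](=O)[O:4]2)c1`, and in it you find a four-membered ring. Walk round that ring with the labels: C3 is bonded to C6, C6 to C7, C7 to O4, and O4 back to C3. So the ring holds three carbons and one oxygen.

What sits on each of those atoms? C3 bears no hydrogen: its four neighbours are C6, O4, a methyl group and a benzene ring. That benzene ring also carries a methoxy group, and one ring carbon stands between the carbon bonded to C3 and the carbon bearing the methoxy group. C6 is a methylene group, with two hydrogens beside its bonds to C3 and C7. C7 is a carbonyl carbon: outside the ring it has a double bond to an oxygen, and inside the ring it has single bonds to C6 and O4. O4 carries nothing beyond C3 and C7. So C7, its carbonyl oxygen and O4 make up an ester group closed into the ring.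

And on the right? Two molecules, the alkene `C=C(C)c1cccc(OC)c1` and carbon dioxide, `O=C=O`.

Now follow the atoms across. C6-C7 breaks, and C3-O4 breaks. That cuts the ring in two places, so two fragments come apart: one holds C3 and C6, the other holds C7, O4 and the carbonyl oxygen. In the fragment with the benzene ring, C6-C3 rises to a double bond. In the other fragment, O4-C7 rises to a double bond, and C7 ends with a double bond to each of its two oxygens. Every one of the four bonds in play joins two atoms that are already neighbours in the ring, so no new connection appears.

Where do the groups end up? The methyl group and the benzene ring stay on C3, which is now an alkene carbon with no hydrogen. C6 is the methylene end of the alkene and keeps its two hydrogens. C3 is a stereocentre as drawn in the reactant, and the alkene has none.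

How far have these bonds come at the saddle point, and how high does it lie?

How far a bond has come means the share that it has made of its change in Wiberg bond order between the path's two ends; energies are electronic, at B3LYP-D3(BJ)/def2-SVP, in the gas phase, counted from the minimum at the reactant end of the path. The step has a barrier of 30.1 kcal/mol and a reaction energy of -13.7 kcal/mol. At the saddle point C6-C7 measures 1.68 Å (bond order 0.69) and C3-O4 measures 2.29 Å (bond order 0.14). On the mean the two breaking bonds have come 55% of their way at the saddle point; the 142 steps of its class computed alike show a median of 59%, eight of ten between 57% and 60%: this step lies under the lower end of that span. Halved at the median of their reaction energies, -14.7 kcal/mol, these steps show a median of 59% at the saddle points of the more downhill half and of 59% in the other half: within a point of each other: in this class the two halves do not part; this step is of the less downhill half. Three classes, computed alike and ordered by their median reaction energies, each with that median and, behind it, the median of how far the bonds have come at its saddle points: 118 steps of the kind a 1,3-dipolar cycloaddition of a nitrile oxide to an alkyne: -76.2 kcal/mol, 18%; this step's own class, 142 steps: -14.7 kcal/mol, 59%; 284 steps of the kind a four-electron ring opening of a 1-azetine: -6.2 kcal/mol, 46%. In 0 of every 100 steps of this step's class the bond that stands in C6-C7's place is further along at the saddle point than the one in C3-O4's, in 98 the other way round; in 2 the two are level or no call can be made; in this step C3-O4 is the further along. On a next step of this step's class allow for 2 points to either side of the class's median: eight of ten or more of its steps lie within that.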